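What does the step `CCC/[N:7]=[CH:5]/[CH:6]=[CH:8]\[O:3][SiH:9](C)C>>CCC[N:7](/[CH:5]=[CH:6]\[CH:8]=[O:3])[SiH:9](C)C` change at its reacting atoms, and what barrier does it have in two kinds of calculation?

N7 carries a propyl group and is doubly bonded to C5. C5 is joined by a single bond to C6, C6 is doubly bonded to C8, and C8 carries O3; each of these three carbons bears one hydrogen. The C6-C8 double bond is drawn with C5 and O3 on the same side. O3 holds the silicon atom Si9, which bears two methyl groups and one hydrogen.

The step drawn here, read from left to right, is a 1,5-shift of a silyl group from oxygen to nitrogen.

The O3-Si9 bond breaks, and the new N7-Si9 bond gives the product a nitrogen with three single bonds, to the propyl group, C5 and Si9. N7-C5 drops to a single bond, C5-C6 rises to a double bond, C6-C8 drops to a single bond, and C8-O3 rises to a double bond, which makes C8 the carbon of an aldehyde group with O3 as its oxygen.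

Barriers from the reactant at its lowest located minimum, in electronic energy, in the gas phase, on geometries optimised at B3LYP-D3(BJ)/def2-SVP. 3.8 kcal/mol at B3LYP-D3(BJ)/def2-SVP, 4.8 kcal/mol at B3LYP-D3(BJ)/def2-TZVP: this step's barrier moves by +1.0 kcal/mol between the two. The median move among 38 steps of its class computed alike is +1.2 kcal/mol; the middle eight tenths reach from +0.8 kcal/mol to +2.8 kcal/mol: this step lies inside that span. The class moves by +1.2 kcal/mol in the median, by less than its allowance; on a single step the median may help or not; for a next step of this class computed alike, add the class's median to its barrier at B3LYP-D3(BJ)/def2-SVP and allow 1.6 kcal/mol either way for the barrier at B3LYP-D3(BJ)/def2-TZVP: in the class itself that held for eight of ten or more of the steps. For this step the sum of 3.8 kcal/mol and the median is 5.0 kcal/mol; the barrier at B3LYP-D3(BJ)/def2-TZVP is 4.8 kcal/mol, 0.2 kcal/mol away, within the allowance; without the median the distance is 1.0 kcal/mol. This step does not belong to the 38 steps counted.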